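Start with what sits on the reacting atoms in `N#CC[C:5]#[N+:8][S-:4].CC(=O)O[CH:6]=[C:9](C)C>>CC(=O)O[C@@H:6]1[S:4][N:8]=[C:5](CC#N)[C:9]1(C)C`. C5 carries a cyanomethyl group and is triple-bonded to N8, and N8 holds the terminal sulfur S4. C6 bears a hydrogen and the oxygen of the ester group, and it is double-bonded to C9. C9 carries two methyl groups. In the product a five-membered ring has closed. Which bonds change? You can see two new bonds, C5-C9 and S4-C6. C9-C6 drops to a single bond, and C5-N8 ends up drawn as a double bond.

As drawn, from left to right, this step is a 1,3-dipolar cycloaddition of a nitrile sulfide to an alkene.

What would you guess from the drawing alone? The forecaster reasoned that the ester oxygen would push electron density onto C9. It expected C9 to attack the electrophilic carbon C5. The forecaster thought the cyanomethyl group on C5 should lower the barrier a little. The forecaster expected the two methyl groups on C9 to push it back up. For the overall energy, the forecaster reasoned that a fragile dipole and a pi bond would turn into two sigma bonds and a ring. It expected the weak new sulfur-carbon bond to temper that gain.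

How high is the climb, then? What follows is electronic energy at ωB97M-V/def2-TZVP on geometries from B3LYP-D3(BJ)/def2-SVP in the gas phase wherever nothing else is named, with each barrier counted from the separated molecules. The saddle point stands at a barrier of 9.2 kcal/mol in electronic energy above the separated molecules at ωB97M-V/def2-TZVP//B3LYP-D3(BJ)/def2-SVP in the gas phase. On this height, the blind forecast of 14.0 kcal/mol for the barrier in electronic energy above the separated molecules at ωB97M-V/def2-TZVP//B3LYP-D3(BJ)/def2-SVP in the gas phase came out 4.8 kcal/mol too high.

Now move the start of the count. The new start gives a barrier of 17.4 kcal/mol in electronic energy above the complex of the two partners at ωB97M-V/def2-TZVP//B3LYP-D3(BJ)/def2-SVP in the gas phase. How far apart do these two starting points lie? Counted from the complex of the two partners the barrier in electronic energy at B3LYP-D3(BJ)/def2-SVP in the gas phase is 10.2 kcal/mol higher than counted from the separated molecules. Keep basis-set superposition in mind: with a double-zeta basis, partners that sit close use each other's basis functions, so the complex and the saddle point both come out a few kcal/mol too low relative to the separated molecules.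

Next, hold the structures still and change the method. Keeping the structures of the saddle point and of the minima on both sides as B3LYP-D3(BJ)/def2-SVP gave them, the barrier in electronic energy above the separated molecules in the gas phase is 3.9 kcal/mol at B3LYP-D3(BJ)/def2-SVP, 10.7 kcal/mol at M06-2X/def2-TZVP, 6.5 kcal/mol at PBE0-D3(BJ)/def2-TZVP and 9.2 kcal/mol at ωB97M-V/def2-TZVP. Take the first of the two shifts: going from B3LYP-D3(BJ)/def2-SVP to M06-2X/def2-TZVP//B3LYP-D3(BJ)/def2-SVP, in electronic energy in the gas phase, raises the barrier, counted from the separated molecules, by 6.8 kcal/mol. The second reads alike: going from B3LYP-D3(BJ)/def2-SVP to PBE0-D3(BJ)/def2-TZVP//B3LYP-D3(BJ)/def2-SVP, in electronic energy in the gas phase, raises the barrier, counted from the separated molecules, by 2.6 kcal/mol.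

What happens once a continuum surrounds the molecules? Take acetonitrile: going from the gas phase to a conductor-like polarizable continuum model of acetonitrile at B3LYP-D3(BJ)/def2-SVP, in electronic energy, raises the barrier, counted from the separated molecules, by 3.6 kcal/mol, and going from the gas phase to the SMD (solvation model based on density) continuum model of acetonitrile at B3LYP-D3(BJ)/def2-SVP, in electronic energy, raises the barrier, counted from the separated molecules, by 4.2 kcal/mol. Toluene comes next: going from the gas phase to a conductor-like polarizable continuum model of toluene at B3LYP-D3(BJ)/def2-SVP, in electronic energy, raises the barrier, counted from the separated molecules, by 1.9 kcal/mol, and going from the gas phase to the SMD (solvation model based on density) continuum model of toluene at B3LYP-D3(BJ)/def2-SVP, in electronic energy, raises the barrier, counted from the separated molecules, by 3.1 kcal/mol.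

Where does the step lead? The step delivers a -58.9 kcal/mol reaction energy in electronic energy between the separate, relaxed molecules of the two sides at ωB97M-V/def2-TZVP//B3LYP-D3(BJ)/def2-SVP in the gas phase. The blind forecast of -44.0 kcal/mol for the reaction energy in electronic energy between the separate, relaxed molecules of the two sides at ωB97M-V/def2-TZVP//B3LYP-D3(BJ)/def2-SVP in the gas phase came out 14.9 kcal/mol too high. The path shows a -50.7 kcal/mol reaction energy in electronic energy between the minima at the two ends of the path at ωB97M-V/def2-TZVP//B3LYP-D3(BJ)/def2-SVP in the gas phase. The same path has a -38.9 kcal/mol reaction energy in electronic energy between the minima at the two ends of the path at B3LYP-D3(BJ)/def2-SVP in the gas phase.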